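Two features of the starting structures frame this case. `Cl[C:8]#[N+:4][N-:6]c1ccccc1` has a chlorine on C8 and a phenyl group on N6; N4 stands between them with a formal positive charge and is triply bonded to C8, and N6 carries a formal negative charge. `CS(=O)(=O)[C:1](C)=[CH2:9]` is an alkene whose C1 bears a methyl group and a methylsulfonyl group, and whose other end, C9, is a bare methylene. C8 and N6 are the reacting ends of one molecule, C1 and C9 those of the other, and they can pair in two ways.

The path named substituted carbon at carbon joins C8 to C1 and N6 to C9: `Cl[C:8]#[N+:4][N-:6]c1ccccc1.CS(=O)(=O)[C:1](C)=[CH2:9]>>CS(=O)(=O)[C@@:1]1(C)[C:8](Cl)=[N:4][N:6](c2ccccc2)[CH2:9]1`. Its product has the sulfonyl-bearing carbon bonded to the chlorine-bearing carbon, and the methylene bonded to the phenyl-bearing nitrogen. The path named substituted carbon at nitrogen joins C8 to C9 and N6 to C1: `Cl[C:8]#[N+:4][N-:6]c1ccccc1.CS(=O)(=O)[C:1](C)=[CH2:9]>>CS(=O)(=O)[C@@:1]1(C)[N:6](c2ccccc2)[N:4]=[C:8](Cl)[CH2:9]1`. There the sulfonyl-bearing carbon is bonded to the phenyl-bearing nitrogen, and the methylene to the chlorine-bearing carbon. Two bonds form on each path, and each product holds a five-membered ring. C1-C9 drops to a single bond and C8-N4 to a double bond in both.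

The forecaster reasoned that the sulfonyl group would make the alkene strongly electron-poor. It reasoned that the governing interaction would be the filled orbital of the dipole with the empty orbital of the alkene. The forecaster expected the largest coefficients of these orbitals on C8 and on C9, and it reasoned that pairing them would form C8-C9 and close N6 onto C1. The forecaster judged that bringing the fully substituted C1 to the phenyl-bearing N6 would oppose this pairing. It expected the methyl group on C1 to reduce the electronic preference and leave it in place. The forecaster expected that the substituted carbon at nitrogen path would have the lower barrier.

Unless the sentence names something else, read every energy as electronic energy at ωB97M-V/def2-TZVP on geometries from B3LYP-D3(BJ)/def2-SVP in the gas phase and every barrier as measured from the separated molecules. Now the two barriers. The blind forecast that the substituted carbon at nitrogen path would have the lower barrier does not hold: the barrier in electronic energy above the separated molecules at ωB97M-V/def2-TZVP//B3LYP-D3(BJ)/def2-SVP in the gas phase on the substituted carbon at carbon path, -0.4 kcal/mol, and that on the substituted carbon at nitrogen path, -0.1 kcal/mol, are about the same.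

Each saddle point can be read through its two forming bonds. At the transition state of the substituted carbon at carbon path the reacting atoms form a ring of five atoms. The optimised structure has 2.37 Å for C8-C1 and 2.39 Å for N6-C9 at the transition state of the substituted carbon at carbon path. For how far each bond has come, bond orders are Wiberg bond orders in the IAO basis, at B3LYP-D3(BJ)/def2-SVP. C8-C1 has covered 20% of the way to its product bond order at the transition state of the substituted carbon at carbon path, and N6-C9 has covered 20% of the way to its product bond order. N6-C9 and C8-C1 are about equally far along at the transition state of the substituted carbon at carbon path.

Turning to the substituted carbon at nitrogen path, its saddle point has 2.24 Å for C8-C9 and 2.70 Å for N6-C1 at the transition state of the substituted carbon at nitrogen path. C8-C9 has covered 25% of the way to its product bond order, and N6-C1 has covered 12% of the way to its product bond order. Across the pair, the transition state is early in both paths.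

Set side by side, the barrier in electronic energy above the separated molecules at ωB97M-V/def2-TZVP//B3LYP-D3(BJ)/def2-SVP in the gas phase of the substituted carbon at nitrogen path and that of the substituted carbon at carbon path lie 0.3 kcal/mol apart, which counts as about the same. The substituted carbon at carbon path and the substituted carbon at nitrogen path lie too close to name a winner.

The two products are isomers that differ in the atoms joined to C1. For these two ring products, the reaction energy in electronic energy between the separate, relaxed molecules of the two sides at ωB97M-V/def2-TZVP//B3LYP-D3(BJ)/def2-SVP in the gas phase on the substituted carbon at carbon path, -74.4 kcal/mol, is higher than that on the substituted carbon at nitrogen path, -75.8 kcal/mol. For the same two saddle points, the barrier in electronic energy above the separated molecules at B3LYP-D3(BJ)/def2-SVP in the gas phase on the substituted carbon at carbon path, -6.9 kcal/mol, and that on the substituted carbon at nitrogen path, -7.4 kcal/mol, are about the same.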